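Question: which bonds have to be made and broken, between which labelled atoms, in the step `C[C:9]#[N+:8][CH-:5]/[C:3](C)=[N:1]/c1ccc(F)cc1>>C[c:9]1[n:8][cH:5][c:3](C)[n:1]1-c1ccc(F)cc1`, and what does each side of it consist of?

As drawn, from left to right, this step is a ring closure of a C-imidoyl nitrile ylide to an imidazole.

The one bond to be made is C9-N1, between the nitrile carbon and the imine nitrogen. The remaining drawn changes are changes of bond order, and in each of them the two atoms stay joined. C9-N8 is a triple bond in the reactant and a double bond in a Kekulé drawing of the product. C3-N1 drops to a single bond in that drawing, and C5-C3 rises to a double bond.

The reactant holds its reacting atoms in an open chain: the nitrile ylide unit of C9, N8 and C5 is joined through C5-C3 to the imine unit of C3 and N1. N8 carries a formal positive charge and C5 a formal negative charge. The product is a neutral imidazole. Its five-membered ring holds three carbons and two nitrogens. A methyl group sits on C9 and another on C3, the para-fluorophenyl group sits on N1, and C5 carries one hydrogen.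

Throughout this class one molecule becomes another; both reaction energies are taken between the reactant and the product, each at its lowest located minimum, the reactant side's energy being taken off the product side's; a single level serves throughout, B3LYP-D3(BJ)/def2-SVP in the gas phase, for geometries and harmonic frequencies too. A correction of +2.8 kcal/mol leads from this step's reaction energy of -56.9 kcal/mol in electronic energy to -54.1 kcal/mol with zero-point energy. Every vibration keeps some energy even at absolute zero, its zero-point energy; as many molecules leave as entered, and what changes is how stiff the vibrations are. Whatever the class, over 14,077 computed steps in which one molecule becomes another, the largest with 26 non-hydrogen atoms, around a median of 0.0 kcal/mol, four in five of the corrections lie from -0.9 kcal/mol to +1.8 kcal/mol; so a step of no known class is estimated by its electronic reaction energy unchanged, with 1.8 kcal/mol as the margin. Narrowed to this class (43 counted steps) the median correction is +3.0 kcal/mol and four in five fall between +2.7 kcal/mol and +3.3 kcal/mol; the step told here stands inside that range. With the class known, add 3.0 kcal/mol to a further step's electronic reaction energy to get the one with zero-point energy, with a margin of 0.3 kcal/mol (how far that range reaches from its median); what the margin covers is the correction's spread, not the error of a reaction energy. This step by the coarser rule: -56.9 kcal/mol unchanged, against -54.1 kcal/mol from the calculation, a gap of 2.8 kcal/mol, outside that rule's margin of 1.8 kcal/mol. By the class's median, -56.9 kcal/mol plus 3.0 kcal/mol, the estimate for this step is -53.9 kcal/mol: a gap of 0.2 kcal/mol to the computed -54.1 kcal/mol, inside the class's margin of 0.3 kcal/mol; of the two the class's rule lands nearer. This step's electronic reaction energy is better taken from ωB97M-V/def2-TZVP, which on the same geometries gives -64.3 kcal/mol.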